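Bonds to make in `C/[N+:1]([O-:6])=[CH:9]/C1CC1.FC(F)(F)[C:2]#[CH:4]>>C[N:1]1[O:6][CH:4]=[C:2](C(F)(F)F)[C@H:9]1C1CC1`: C9-C2 and O6-C4, with nothing to break outright. As drawn, from left to right, this step is a 1,3-dipolar cycloaddition of a nitrone to an alkyne.

Now the partners, one at a time. The nitrone is `C/[N+:1]([O-:6])=[CH:9]/C1CC1`. N1 carries a formal plus charge, a methyl group, the oxygen O6 with its formal minus charge, and a double bond to C9. C9 carries one hydrogen and a cyclopropyl group, and that three-membered ring stays intact through the step. The alkyne is `FC(F)(F)[C:2]#[CH:4]`, a terminal one: C4 is the end carbon with its hydrogen, and C2 is the inner carbon, carrying the trifluoromethyl group.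

The two ends of the nitrone that need new partners are C9 and O6, with N1 between them. As drawn, C9 bonds to C2, the alkyne carbon with the trifluoromethyl group, and O6 bonds to C4, the alkyne carbon with the hydrogen. In the same step, C9-N1 drops to a single bond and C2-C4 drops to a double bond. N1-O6 is drawn single on both sides.

The product is `C[N:1]1[O:6][CH:4]=[C:2](C(F)(F)F)[C@H:9]1C1CC1`. New in it is a five-membered ring of N1, O6, C4, C2 and C9, with its one double bond between C2 and C4 and no formal charges left. C9 is now a saturated ring carbon, drawn with a defined configuration.

Geometries from B3LYP-D3(BJ)/def2-SVP; on them electronic energies in the gas phase, barriers from the complex of the two partners. From the separated molecules this step's barrier at B3LYP-D3(BJ)/def2-SVP reads 1.3 kcal/mol; they first bind to a complex 10.3 kcal/mol below them, and from that complex the barriers here are counted. The depth of the complex is no sharp number here: in a double-zeta basis close partners borrow each other's basis functions, and that lowers both the complex and the transition state by a few kcal/mol against the separated molecules. This step's barrier reads 11.6 kcal/mol at B3LYP-D3(BJ)/def2-SVP and 13.7 kcal/mol at ωB97M-V/def2-TZVP, a move by +2.1 kcal/mol. The 230 steps of its class computed alike show +2.4 kcal/mol in the median for that change, eight of ten between +0.8 kcal/mol and +3.4 kcal/mol: this step lies inside that span. A next step of this class computed alike: its barrier at B3LYP-D3(BJ)/def2-SVP plus the class's median, give or take 1.6 kcal/mol, is what to expect at ωB97M-V/def2-TZVP: it held in eight of ten or more of these steps. This step's own sum, 14.0 kcal/mol, misses its barrier at ωB97M-V/def2-TZVP by 0.3 kcal/mol: within the allowance; without the median added the miss is 2.1 kcal/mol; this step is itself among the 230 steps counted.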